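Bonds to account for in `COC(=O)[C@@:9]12[C@H](C(=O)C(F)(F)F)C[C@@H:2]([CH:3]=[CH:7]1)[O:1][C:5]2=O>>COC(=O)[C:9]1=[CH:7][CH:3]=[CH:2]C[C@H]1C(=O)C(F)(F)F.O=[C:5]=[O:1]`: C9-C5 and C2-O1 break, no new bond joins atoms that were apart, and C5 leaves with O1 and its carbonyl oxygen as carbon dioxide. Notes on the reactant, a single molecule: C9 and C2 are linked to each other by three separate bridges. One bridge is C7 and C3, two carbons joined by a double bond, with C7 on C9 and C3 on C2. The second is the carbonyl carbon C5 and the ring oxygen O1, with C5 on C9 and O1 on C2. The third is a saturated pair of carbons: a ring carbon with one hydrogen on C9, and a methylene on C2. That ring carbon next to C9 carries a trifluoroacetyl group, a ketone carbonyl with a trifluoromethyl group on it. C9 has no hydrogen, and its fourth substituent is a methyl ester group. C2 has one hydrogen. In the departing fragment, O1-C5 rises to a double bond. The organic product is a ring of six carbon atoms. In it, C9-C7 rises to a double bond, C3-C2 rises to a double bond, and C7-C3 drops to a single bond, giving a conjugated diene. A card (the numbers of one class's reactions, counted together) of this reaction's class rests on 57 reactions that we have computed ourselves; each is, as drawn, a retro-Diels-Alder loss of carbon dioxide from the bicyclic adduct of a 2-pyrone and an alkene; without exception they start from the adduct of 2-pyrone, methyl 2-pyrone-3-carboxylate or methyl 2-pyrone-5-carboxylate, and a monosubstituted alkene. At ωB97M-V/def2-TZVP//B3LYP-D3(BJ)/def2-SVP in the gas phase, all energies are electronic; a barrier counts from the minimum at the reactant end of the path. The barriers on the card centre on a median of 38.5 kcal/mol and, for eight of ten, stay between 35.9 kcal/mol and 39.8 kcal/mol. How far the median of the others carries as an estimate, the members show: left out in turn and given it, they are missed by 1.1 kcal/mol on the mean; for 81% of them it lies within two kcal/mol. For this reaction, left out of the count, the card says 38.5 kcal/mol. This reaction's own calculation finds a barrier of 35.8 kcal/mol. That lies at the lower edge of the span of the card's middle eight tenths, within 0.1 kcal/mol of that end. At 2.7 kcal/mol too high, the estimate's miss is larger than the card's mean error of 1.1 kcal/mol. At the saddle point, C9-C5 measures 1.79 Å to 1.84 Å in eight of ten of the card's reactions, 1.83 Å by the card's estimate and 1.89 Å in the calculation; C2-O1 measures 2.12 Å to 2.19 Å in eight of ten of the card's reactions, 2.14 Å by the card's estimate and 2.06 Å in the calculation.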